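Start with the groups on the reacting atoms, as the drawing gives them: `COC(=O)[CH:8]=[N+:1]=[N-:4].COC[CH:7]=[CH2:6]>>COC[C@H:7]1[N:4]=[N:1][C@H:8](C(=O)OC)[CH2:6]1`. As drawn, from left to right, this step is a 1,3-dipolar cycloaddition of a diazo compound to an alkene.

The molecule on the left is methyl diazoacetate. Its carbon C8 carries one hydrogen and the methyl ester group, bonded through the carbonyl carbon. C8 is double-bonded to N1, which bears the formal plus charge, and N1 is double-bonded to the end nitrogen N4, which bears the formal minus charge. The ester group therefore sits directly on a reacting atom.

The partner is allyl methyl ether. Its double bond lies between C7 and C6. C6 is a plain methylene end with two hydrogens and no substituent. C7 carries one hydrogen and a methoxymethyl group, with one methylene carbon between C7 and the ether oxygen.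

Two bonds must form between these molecules. The new bond C8-C6 forms between the carbon bearing the ester group and the methylene end of the alkene. The new bond N4-C7 forms between the end nitrogen and the carbon bearing the methoxymethyl group. C8-N1 drops to a single bond, and C6-C7 drops to a single bond. Between N1 and N4, the drawing shows a double bond on both sides of the arrow.

What is new in the product is a ring of five atoms, C7, N4, N1, C8 and C6, with no formal charge left on either nitrogen. C8 now bears the ester group and one hydrogen, C7 bears the methoxymethyl group and one hydrogen, and both are drawn as defined stereocentres.

B3LYP-D3(BJ)/def2-SVP, gas phase, for energies, geometries and harmonic frequencies alike; in this class two molecules meet at the saddle point, and both barriers count from the separated molecules. Zero-point energy is what a molecule's vibrations keep at absolute zero; a barrier takes in its change from starting point to saddle point. This reaction's barrier: 13.5 kcal/mol in electronic energy, 14.9 kcal/mol with zero-point energy; the correction is +1.4 kcal/mol. Over 641 counted reactions of the class: a median of +1.6 kcal/mol, +1.2 kcal/mol to +2.0 kcal/mol for four in five. A margin of 0.4 kcal/mol around the electronic barrier plus 1.6 kcal/mol took in at least four in five of these reactions: keep it for a further reaction. Here: 13.5 kcal/mol plus 1.6 kcal/mol makes 15.1 kcal/mol, against 14.9 kcal/mol computed: 0.2 kcal/mol apart, inside the margin.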